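Let us put the step on the board as drawn: `[CH:3]#[N+:6][CH2-:4].C[C:2]#[C:7]c1cccnc1>>C[C:2]1=[C:7](c2cccnc2)[CH:3]=[N:6][CH2:4]1`. C2 carries a methyl group, and C7 carries the pyridine ring. On the other partner, C3 is a carbon with one hydrogen, bound to N6, and C4 is a methylene end on the same nitrogen. The step drawn here, read from left to right, is a 1,3-dipolar cycloaddition of a nitrile ylide to an alkyne. Two bonds form, C3-C7 and C4-C2. The product holds a five-membered ring.

From the structures one would expect a low barrier, because bending this dipole toward the cycloaddition geometry should cost little energy. The forecaster also expected the methyl group and the pyridine ring to place the transition state a little higher than a bare terminal alkyne would. The reaction energy should be strongly negative, because two pi bonds would be traded for two carbon-carbon sigma bonds. The forecaster reasoned that one of those pi bonds would come from a high-energy dipole. It argued that alkynes should release more energy here than alkenes.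

Now to the calculation, where the level is ωB97M-V/def2-TZVP//B3LYP-D3(BJ)/def2-SVP in the gas phase and the energies are given in electronic energy, unless something else is named; a barrier is counted from the separated molecules. The first number on the board is a barrier in electronic energy above the separated molecules at ωB97M-V/def2-TZVP//B3LYP-D3(BJ)/def2-SVP in the gas phase that comes to 11.7 kcal/mol. Concerning the height of that climb, the blind forecast of 9.0 kcal/mol for the barrier in electronic energy above the separated molecules at ωB97M-V/def2-TZVP//B3LYP-D3(BJ)/def2-SVP in the gas phase came out 2.7 kcal/mol too low.

That figure is bare electronic energy, and we can dress it term by term. Zero-point energy is the vibrational energy that a molecule keeps even at absolute zero. With it we arrive at a barrier in electronic energy with zero-point energy above the separated molecules at ωB97M-V/def2-TZVP//B3LYP-D3(BJ)/def2-SVP in the gas phase that comes to 12.8 kcal/mol. Enthalpy gives a barrier in enthalpy above the separated molecules at ωB97M-V/def2-TZVP//B3LYP-D3(BJ)/def2-SVP in the gas phase that comes to 12.2 kcal/mol. Moving on to free energy, we write down a barrier in free energy (harmonic, 1 atm) above the separated molecules at ωB97M-V/def2-TZVP//B3LYP-D3(BJ)/def2-SVP in the gas phase that comes to 24.3 kcal/mol. The treatment of the low modes brings a barrier in free energy (low modes after Grimme, 1 atm) above the separated molecules at ωB97M-V/def2-TZVP//B3LYP-D3(BJ)/def2-SVP in the gas phase that comes to 24.8 kcal/mol. The other standard state gives a barrier in free energy (harmonic, 1 M) above the separated molecules at ωB97M-V/def2-TZVP//B3LYP-D3(BJ)/def2-SVP in the gas phase that comes to 22.4 kcal/mol. Both changes at once give a barrier in free energy (low modes after Grimme, 1 M) above the separated molecules at ωB97M-V/def2-TZVP//B3LYP-D3(BJ)/def2-SVP in the gas phase that comes to 22.9 kcal/mol.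

Now we keep the geometries and change the method. Side by side, with the saddle point and the minima on both sides kept as optimised at B3LYP-D3(BJ)/def2-SVP, the barrier in electronic energy above the separated molecules in the gas phase comes to 9.3 kcal/mol at B3LYP-D3(BJ)/def2-SVP, 10.0 kcal/mol at M06-2X/6-31G(d), 12.4 kcal/mol at M06-2X/def2-TZVP, 12.0 kcal/mol at ωB97X-D/6-311+G(d,p) and 11.7 kcal/mol at ωB97M-V/def2-TZVP. Taking the shifts one at a time, set against B3LYP-D3(BJ)/def2-SVP, M06-2X/6-31G(d)//B3LYP-D3(BJ)/def2-SVP moves the barrier, counted from the separated molecules, by 0.7 kcal/mol, which counts as about the same, both in electronic energy in the gas phase. In the next comparison, set against B3LYP-D3(BJ)/def2-SVP, M06-2X/def2-TZVP//B3LYP-D3(BJ)/def2-SVP raises the barrier, counted from the separated molecules, by 3.1 kcal/mol, both in electronic energy in the gas phase. In the third comparison, set against B3LYP-D3(BJ)/def2-SVP, ωB97X-D/6-311+G(d,p)//B3LYP-D3(BJ)/def2-SVP raises the barrier, counted from the separated molecules, by 2.7 kcal/mol, both in electronic energy in the gas phase.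

The continuum models come last. In the first of them, going from the gas phase to a conductor-like polarizable continuum model of acetonitrile at B3LYP-D3(BJ)/def2-SVP, in electronic energy, raises the barrier, counted from the separated molecules, by 1.6 kcal/mol. In the second, going from the gas phase to the SMD (solvation model based on density) continuum model of acetonitrile at B3LYP-D3(BJ)/def2-SVP, in electronic energy, raises the barrier, counted from the separated molecules, by 1.6 kcal/mol. In the third, going from the gas phase to a conductor-like polarizable continuum model of toluene at B3LYP-D3(BJ)/def2-SVP, in electronic energy, moves the barrier, counted from the separated molecules, by 0.9 kcal/mol, which counts as about the same. In the fourth, going from the gas phase to the SMD (solvation model based on density) continuum model of toluene at B3LYP-D3(BJ)/def2-SVP, in electronic energy, raises the barrier, counted from the separated molecules, by 1.2 kcal/mol.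

Where does the step lead? The path ends with a -83.5 kcal/mol reaction energy in electronic energy between the minima at the two ends of the path at B3LYP-D3(BJ)/def2-SVP in the gas phase. It also carries a -88.8 kcal/mol reaction energy in electronic energy between the minima at the two ends of the path at ωB97M-V/def2-TZVP//B3LYP-D3(BJ)/def2-SVP in the gas phase. The two sides show a -93.1 kcal/mol reaction energy in electronic energy between the separate, relaxed molecules of the two sides at ωB97M-V/def2-TZVP//B3LYP-D3(BJ)/def2-SVP in the gas phase. The blind forecast of -72.0 kcal/mol for the reaction energy in electronic energy between the separate, relaxed molecules of the two sides at ωB97M-V/def2-TZVP//B3LYP-D3(BJ)/def2-SVP in the gas phase came out 21.1 kcal/mol too high.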